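Read off the drawing first. The diene `CO/[CH:4]=[CH:5]/[CH:7]=[CH2:8]` has a methoxy group on C4, and from there the chain runs through C5 and C7 to C8, a bare methylene end. The dienophile `O=C[C:6](Cl)=[CH2:1]` has both a chlorine and a formyl group on C6, and its other alkene carbon, C1, is a bare methylene end.

The two partners can connect in two ways. In the ortho connection C8-C1 forms and C4-C6 forms. The methoxy carbon then sits right beside the carbon with chlorine and formyl in the new ring. In the meta connection C8-C6 forms and C4-C1 forms. C1 then stands between the methoxy carbon and C6. Either way two bonds form and a six-membered ring results. C7-C5 rises to a double bond, and C8-C7 and C5-C4 drop to single bonds, as does the old alkene bond between C1 and C6.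

Each connection comes as endo and exo, with formyl as the reference group: endo has it pointing towards the diene's two inner carbons, exo away from them. The four products as drawn are endo ortho `CO[C@@H:4]1[CH:5]=[CH:7][CH2:8][CH2:1][C@:6]1(Cl)C=O`, endo meta `CO[C@@H:4]1[CH:5]=[CH:7][CH2:8][C@:6](Cl)(C=O)[CH2:1]1`, exo meta `CO[C@@H:4]1[CH:5]=[CH:7][CH2:8][C@@:6](Cl)(C=O)[CH2:1]1` and exo ortho `CO[C@H:4]1[CH:5]=[CH:7][CH2:8][CH2:1][C@:6]1(Cl)C=O`. Shared by all four paths: at the transition state the reacting atoms form a ring of six atoms, and the carbonyl on C6 is s-cis.

From the structures alone the forecaster reasoned that the oxygen lone pair would feed electron density into the diene. It reasoned that C8 would be the most nucleophilic carbon. The forecaster thought that C1 would be the electrophilic site of the dienophile. Polar matching should bond C8 to C1 and C4 to C6. The forecaster argued that the meta connection would be electronically mismatched and would leave the dipoles poorly aligned. The forecaster expected that the aldehyde on the endo side would give a stabilising overlap with the diene. Endo should lie below exo for each connection. The penalty for the meta connection should exceed the difference between endo and exo. That would give the order endo ortho, exo ortho, endo meta, exo meta.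

Unless the sentence names something else, read every energy as electronic energy at ωB97M-V/def2-TZVP on geometries from B3LYP-D3(BJ)/def2-SVP in the gas phase and every barrier as measured from the separated molecules. Now the four barriers. The blind forecast that the barriers would rise in the order the endo ortho path, the exo ortho path, the endo meta path and the exo meta path holds as far as the calculation tells them apart: in rising order of the barrier in electronic energy above the separated molecules at ωB97M-V/def2-TZVP//B3LYP-D3(BJ)/def2-SVP in the gas phase: the endo ortho path, 12.7 kcal/mol; the exo ortho path, 14.0 kcal/mol; the endo meta path, 17.5 kcal/mol, and the exo meta path, 18.3 kcal/mol, about the same.

Within the ortho pair, the endo ortho path is favoured over the exo ortho path, of the paths computed. In the calculation, the barrier in electronic energy above the separated molecules at ωB97M-V/def2-TZVP//B3LYP-D3(BJ)/def2-SVP in the gas phase of the endo ortho path lies 1.3 kcal/mol below that of the exo ortho path. Across the two connections, the barrier in electronic energy above the separated molecules at ωB97M-V/def2-TZVP//B3LYP-D3(BJ)/def2-SVP in the gas phase of the endo ortho path lies 4.8 kcal/mol below that of the endo meta path. Set beside the last of the four, the barrier in electronic energy above the separated molecules at ωB97M-V/def2-TZVP//B3LYP-D3(BJ)/def2-SVP in the gas phase of the endo ortho path lies 5.6 kcal/mol below that of the exo meta path.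

The product side comes next: in rising order of the reaction energy in electronic energy between the separate, relaxed molecules of the two sides at ωB97M-V/def2-TZVP//B3LYP-D3(BJ)/def2-SVP in the gas phase: the endo ortho path, -43.4 kcal/mol, and the exo meta path, -43.2 kcal/mol, and the endo meta path, -43.0 kcal/mol, about the same; the exo ortho path, -41.5 kcal/mol.

Now the transition states themselves. Bond orders are Wiberg bond orders in the IAO basis and charges are IAO charges, at B3LYP-D3(BJ)/def2-SVP. The transition state is early in all four paths. On the ortho side, C8-C1 is further along than C4-C6 at the transition state of the endo ortho path, and at the transition state of the exo ortho path, C4-C6 is less advanced than C8-C1. On the meta side, C4-C1 is further along than C8-C6 at the transition state of the endo meta path, and C4-C1 is further along than C8-C6 at the transition state of the exo meta path.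

How even is the bond making across the four? In rising order of the synchronicity at the transition state: the endo ortho path, 0.40, and the exo ortho path, 0.41, about the same; the endo meta path, 0.76, and the exo meta path, 0.80, about the same.

Then the mean progress of the new bonds, ortho pair first. On average the two forming bonds stand at 30% of their change in bond order at the transition state of the endo ortho path, and on average the two forming bonds stand at 31% of their change in bond order at the transition state of the exo ortho path. For the meta pair, on average the two forming bonds stand at 38% of their change in bond order at the transition state of the endo meta path, and on average the two forming bonds stand at 37% of their change in bond order at the transition state of the exo meta path.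

Does that share of bond change go along with the barrier here?

Among the four paths, in every pair that differs in both, the lower barrier in electronic energy above the separated molecules at ωB97M-V/def2-TZVP//B3LYP-D3(BJ)/def2-SVP in the gas phase goes with the smaller mean share of their change in bond order that the two forming bonds have made at the transition state; in one further pair the barrier differs though that share does not.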